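`C[C:9](=[O:7])[C@@H:1](c1ccncc1)[SiH3:3]>>C/[C:9]([O:7][SiH3:3])=[CH:1]\c1ccncc1`

`CC[C@H:1]([SiH3:3])[C:9](C)=[O:7]>>CC/[CH:1]=[C:9](\C)[O:7][SiH3:3]`

Read from left to right, both reactions drawn here are of one class: each is a 1,3-shift of a silyl group from carbon to oxygen.

The 4-pyridyl member and the ethyl member share one reacting frame. In each reactant, an acetyl group is joined through its carbonyl carbon C9 to C1; C9 is doubly bonded to O7 and carries a methyl group, and C1 carries one hydrogen and the silyl group through Si3. Each reactant is a ketone with a silicon-bearing carbon next to the carbonyl carbon. In both reactions the Si3-O7 bond forms and the Si3-C1 bond breaks, while C1-C9 rises to a double bond and C9-O7 drops to a single bond. The one group that is changed stands on C1, an atom that loses a bond: the 4-pyridyl member has a pyridine ring there, attached through the ring carbon opposite the nitrogen, and the ethyl member has a two-carbon chain, attached through its methylene carbon. C1 is a stereocentre in each reactant and a doubly bonded carbon in each product. The products are silyl enol ethers, with the silyl group on O7, the methyl group on C9, and the pyridine ring or the ethyl group on C1.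

A barrier means, for both members, the height above the reactant at its lowest located minimum; two barriers that lie 1.0 kcal/mol or less apart count as too close to call; the geometries come from B3LYP-D3(BJ)/def2-SVP for both levels; the numbers compared are electronic energies in the gas phase. At B3LYP/def2-SVP one finds a barrier of 25.0 kcal/mol for the 4-pyridyl member and of 29.6 kcal/mol for the ethyl member: the 4-pyridyl member has the lower one, by 4.6 kcal/mol. The 4-pyridyl member comes to a barrier of 26.4 kcal/mol at B3LYP-D3(BJ)/def2-SVP, the ethyl member to one of 30.6 kcal/mol: the two lie 4.2 kcal/mol apart, and the 4-pyridyl member has the lower barrier. Set against B3LYP/def2-SVP, B3LYP-D3(BJ)/def2-SVP moves the 4-pyridyl member's barrier by +1.4 kcal/mol and the ethyl member's by +1.0 kcal/mol; the ethyl member's barrier less the 4-pyridyl member's makes a gap of +4.6 kcal/mol before the change and of +4.2 kcal/mol after, a move of 0.4 kcal/mol. Across 196 counted pairs of 185 reactions in this class, barriers move by 0.7 kcal/mol in the median, gaps by 0.5 kcal/mol, each taken without its sign; in eight of ten pairs the gap moves by 1.2 kcal/mol at most; 139 of the pairs have a gap that is called at B3LYP/def2-SVP: at B3LYP-D3(BJ)/def2-SVP the order is kept in 109 of these, turned round in 2 and too close to call in 28; this pair is among those counted. Where a further pair of the class comes in, carry the gap over from B3LYP/def2-SVP to B3LYP-D3(BJ)/def2-SVP unchanged and allow 1.2 kcal/mol, which covers eight cases of ten; the barriers themselves move somewhat further: 0.7 kcal/mol in the median against 0.5 kcal/mol, less than twice as far; these numbers are on the change of level alone, not on how true either level is. This pair's gap moves by 0.4 kcal/mol, within the 1.2 kcal/mol that eight of ten keep; the order of the two holds, with the 4-pyridyl member the lower at B3LYP/def2-SVP as at B3LYP-D3(BJ)/def2-SVP.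

How often such an estimate holds was counted on some computed cases of the class; for further cases it may hold less often.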